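In `CS[C:4](=[S:8])[O:7][C:2](C)(C)[CH2:5]C1CC1`, O7 joins the thiocarbonyl carbon C4 to C2, a carbon that bears two methyl groups, and the neighbouring carbon C5 bears H5 and a cyclopropyl group. In `CS[C:4](=[S:8])[O:7][C:2](C)(C)[CH2:5]CC#N` the same atoms recur, with a cyanomethyl group on C5 in place of the cyclopropyl group. The cyclopropyl member reacts as `CS[C:4](=[S:8])[O:7][C:2](C)(C)[CH2:5]C1CC1>>CS[C:4]([SH:8])=[O:7].C[C:2](C)=[CH:5]C1CC1`. In the same step H5-S8 forms, H5-C5 breaks and C2-O7 breaks, and the reacting atoms form a ring of six atoms at the transition state. The varied group therefore sits on C5, an atom that gives up H5, and next to C2, an atom that gives up O7.

The forecaster reasoned that C2 would carry some positive character as the carbon-oxygen bond breaks and that C5 would develop double-bond character toward C2. The forecaster argued that a cyclopropyl ring on C5 would stabilise both features like a small alkene substituent. The cyano group of the other member should withdraw electrons by induction and disfavour that positive character at C2. The forecaster concluded that the cyclopropyl member would have the lower barrier and guessed a definite gap.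

Here the level is ωB97M-V/def2-TZVP//B3LYP-D3(BJ)/def2-SVP in the gas phase, the energies are given in electronic energy and a barrier is counted from the reactant at its lowest located minimum, unless something else is named. On the ordering of the two members, the blind forecast that the cyclopropyl member would have the lower barrier holds: the barrier in electronic energy above the reactant at its lowest located minimum at ωB97M-V/def2-TZVP//B3LYP-D3(BJ)/def2-SVP in the gas phase for the cyanomethyl member, 33.9 kcal/mol, is higher than that for the cyclopropyl member, 32.6 kcal/mol. The blind forecast of 1.5 kcal/mol for the gap by which the cyclopropyl member would lie below the other, both barriers taken in electronic energy above the reactant at its lowest located minimum at ωB97M-V/def2-TZVP//B3LYP-D3(BJ)/def2-SVP in the gas phase, came out 0.2 kcal/mol too large, which counts as a hit. As computed, the barrier in electronic energy above the reactant at its lowest located minimum at ωB97M-V/def2-TZVP//B3LYP-D3(BJ)/def2-SVP in the gas phase of the cyclopropyl member lies 1.3 kcal/mol below that of the cyanomethyl member.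

For the transition states, the bond orders are of Wiberg's kind, in the IAO basis, at B3LYP-D3(BJ)/def2-SVP. The atom that carries the varied group also holds H5-C5. The two members are about the same in the H5-C5 distance, the mean share of their change in bond order that the three forming and breaking bonds have made and the synchronicity, all at the transition state. The neighbouring atom C2 brings up C2-O7: C2-O7 at the transition state of the cyanomethyl member, 2.20 Å, is shorter than that bond at the transition state of the cyclopropyl member, 2.25 Å. Then comes H5-S8, where H5-S8 at the transition state of the cyanomethyl member, 1.89 Å, is shorter than that bond at the transition state of the cyclopropyl member, 1.94 Å.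

Within each structure the three bonds can be set against one another. At the transition state of the cyclopropyl member, C2-O7 is further along than H5-S8, and at the transition state of the cyclopropyl member, C2-O7 is further along than H5-C5. At the transition state of the cyanomethyl member, H5-S8 is less advanced than C2-O7, and at the transition state of the cyanomethyl member, H5-C5 is less advanced than C2-O7. At the transition state of the cyanomethyl member, H5-C5 and H5-S8 are about equally far along. As to its place on the path, the transition state is central in both members.

At the end of the step, the cyclopropyl member comes to a reaction energy of 11.1 kcal/mol in electronic energy between the separate, relaxed molecules of the two sides at ωB97M-V/def2-TZVP//B3LYP-D3(BJ)/def2-SVP in the gas phase for the cyclopropyl member. The cyanomethyl member comes to a reaction energy of 12.1 kcal/mol in electronic energy between the separate, relaxed molecules of the two sides at ωB97M-V/def2-TZVP//B3LYP-D3(BJ)/def2-SVP in the gas phase for the cyanomethyl member.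

A last look goes to the barriers at the level of the geometries. The barrier in electronic energy above the reactant at its lowest located minimum at B3LYP-D3(BJ)/def2-SVP in the gas phase for the cyclopropyl member, 26.8 kcal/mol, is lower than that for the cyanomethyl member, 28.7 kcal/mol.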